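A: Start with the molecule as drawn, `N[CH2:4][NH:3][N:1](O)[CH3:6]`. C4 is a methylene carbon that carries an amino group and is bonded to N3. N3 bears one hydrogen and is joined to N1. N1 carries a hydroxyl group and the methyl carbon C6.

B: And the products?

A: Three fragments: `[H]/[N:3]=[CH:4]/N`, `[CH2:6]=[N:1]O` and `[H][H]`. C4-H4 breaks, C6-H6 breaks, N1-N3 breaks, and H4-H6 forms. On each side of the cut, C4-N3 rises to a double bond and C6-N1 rises to a double bond. The reacting atoms H4, C4, N3, N1, C6 and H6 close a ring of six atoms at the transition state.

B: What would one say from the structures alone?

A: A forecaster who saw only the structures expected a costly step. The forecaster reasoned that two strong bonds from carbon to hydrogen would have to stretch while the bond between the two hydrogens would form only afterwards. It thought that the bond between the nitrogens would be weak and that the hydroxyl group on N1 would weaken it further. It reasoned that the lone pairs on the neighbouring nitrogens should support the growing double bonds, so the cost should stay below that of a plain loss of dihydrogen.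

B: And the sequence?

A: The forecaster argued that C4 should part with a hydride-like hydrogen more readily than C6, because C4 was thought to be helped by both the amino group and N3. It therefore expected C4-H4 to change before C6-H6. It expected a central transition state. It pictured N1-N3 as largely intact there, and it expected that bond to give way only once the dihydrogen had formed, so the path should run in two stages.

B: Then let us walk the path. Conventions, please.

A: For the energies, the level is B3LYP-D3(BJ)/def2-SVP in the gas phase and the energies are given in electronic energy, unless something else is named; a barrier is counted from the minimum at the reactant end of the path. For the bonding, the charges are IAO charges and the bond orders are of Wiberg's kind, in the IAO basis.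

B: Where do the four bonds stand at the start of the stretch in which they change?

A: Look at the gap between the two hydrogens and at the link between the nitrogens: 2% into the stretch of the path in which the bonds change, the electronic energy at B3LYP-D3(BJ)/def2-SVP in the gas phase stands at 33.0 kcal/mol above the minimum at the reactant end of the path; H4-H6 is 1.73 Å long (bond order 0.01), C4-H4 is 1.11 Å long (0.91), N1-N3 is 1.75 Å long (0.87), C6-H6 is 1.10 Å long (0.93).

B: Where is the top?

A: In the calculation, the transition state lies at 62% of the stretch of the path in which the bonds change. The same four bonds are the thing to watch there: 62% into the stretch of the path in which the bonds change, the electronic energy at B3LYP-D3(BJ)/def2-SVP in the gas phase stands at 64.8 kcal/mol above the minimum at the reactant end of the path; H4-H6 is 1.01 Å long (bond order 0.34), C4-H4 is 1.40 Å long (0.45), N1-N3 is 2.27 Å long (0.36), C6-H6 is 1.30 Å long (0.54).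

B: How do the bonds compare at that point?

A: Two comparisons can be made: N1-N3 is further along than H4-H6 at the transition state, and at the transition state, C6-H6 is less advanced than N1-N3.

B: And the midpoints of the changes along the path?

A: For the bond between the nitrogens, N1-N3 is half changed at 55% of the stretch of the path in which the bonds change. For the two bonds from carbon to hydrogen, C4-H4 is half changed at 62% of that stretch, and C6-H6 is half changed at 64% of that stretch. For the new bond, H4-H6 is half changed at 66% of that stretch. The forecast that N1-N3 would be largely intact at the transition state and give way only once the dihydrogen had formed does not hold.

B: What does that leave of the sequence of the two hydrogens?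

A: On that question, the blind forecast that C4-H4 would change before C6-H6 along the path has the numbers leaning in its favour: they put C4-H4 ahead, though not by enough on every measure for a firm call.

B: The number of stages?

A: The forecast that the path would run in two stages does not hold: the path runs in one stage.

B: The place of the transition state?

A: As to its position, the forecast that the transition state would be central holds: judged by how far the bond changes have come, the transition state is central.

B: Now the height of the climb.

A: The path's own top corresponds to a barrier of 64.8 kcal/mol in electronic energy above the minimum at the reactant end of the path at B3LYP-D3(BJ)/def2-SVP in the gas phase. A single point on the same geometry yields a barrier of 73.5 kcal/mol in electronic energy above the minimum at the reactant end of the path at ωB97M-V/def2-TZVP//B3LYP-D3(BJ)/def2-SVP in the gas phase.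

B: And the estimate made from the structures?

A: Regarding the height, the blind forecast of 48.0 kcal/mol for the barrier in electronic energy above the minimum at the reactant end of the path at B3LYP-D3(BJ)/def2-SVP in the gas phase was 16.8 kcal/mol too low.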